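Which bonds are made and broken in `O=[N+]([O-])[C:8]1=[CH:4][C@H:9](c2ccccc2)[S:1](=O)(=O)[CH2:5]1>>O=[N+]([O-])[C:8](/[CH:4]=[CH:9]\c1ccccc1)=[CH2:5].O=[S:1]=O`, and how high is the barrier of this step?

As drawn, from left to right, this step is a cheletropic loss of sulfur dioxide from a 3-sulfolene to a diene.

C9-S1 and C5-S1 break, and these are the two bonds that join S1 to carbon. The other changes lie among the four carbons: C9-C4 rises to a double bond, C8-C5 rises to a double bond, and C4-C8 drops to a single bond. The step joins no atoms that are apart in the reactant.

The reactant `O=[N+]([O-])[C:8]1=[CH:4][C@H:9](c2ccccc2)[S:1](=O)(=O)[CH2:5]1` is a five-membered ring of S1, C5, C8, C4 and C9. S1 bears two oxygen atoms, each doubly bonded, and carries no formal charge. C9 is the one stereocentre of the ring: it bears a hydrogen and a phenyl group and is joined to S1 and C4. C5 is a methylene carbon between S1 and C8. C8 carries the nitro group, drawn with a positive nitrogen and one negative oxygen, and holds the double bond to C4, which bears one hydrogen.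

The ring is gone in the product `O=[N+]([O-])[C:8](/[CH:4]=[CH:9]\c1ccccc1)=[CH2:5]`, an open chain of the same four carbons with its two double bonds joined through C4-C8. C5 is a terminal methylene group, the nitro group stands on the inner carbon C8, and the new double bond at C9 is drawn with C8 and the phenyl group cis. S1 leaves with both its oxygen atoms as `O=S=O`.

On geometries from B3LYP-D3(BJ)/def2-SVP throughout: electronic energies in the gas phase, with barriers from the reactant at its lowest located minimum.

30.1 kcal/mol at M06-2X/def2-TZVP, 32.9 kcal/mol at ωB97M-V/def2-TZVP: this step's barrier moves by +2.8 kcal/mol between the two.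

Among the 477 steps of its class computed alike the median move is +2.1 kcal/mol; between +1.7 kcal/mol and +2.7 kcal/mol lie eight of ten: this step lies over the upper end of that span.

The barrier at M06-2X/def2-TZVP with the class's median added came within 0.6 kcal/mol of the barrier at ωB97M-V/def2-TZVP in eight of ten or more of these steps: allow for as much on a next step of the class.

For this step the sum is 32.2 kcal/mol and the barrier at ωB97M-V/def2-TZVP 32.9 kcal/mol: 0.7 kcal/mol apart, outside the allowance.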